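What does swapping the methyl group on the nitrone carbon for a vinyl group do to this cycloaddition?

Good question; let us begin with the drawings. The vinyl member is `C=C/[CH:5]=[N+:4](/C)[O-:7].COC(=O)C[C:1]#[CH:8]>>C=C[C@H:5]1[N:4](C)[O:7][CH:8]=[C:1]1CC(=O)OC`, and the methyl member is `C/[CH:5]=[N+:4](/C)[O-:7].COC(=O)C[C:1]#[CH:8]>>COC(=O)C[C:1]1=[CH:8][O:7][N:4](C)[C@H:5]1C`. Both start from one alkyne, `[CH:8]#[C:1]CC(=O)OC`. In each nitrone, C5 is double-bonded to N4, N4 carries a methyl group and the formal positive charge, and O7 carries the formal negative charge. On the alkyne, C1 bears the methylene that leads to the ester group, and C8 bears a hydrogen. Two bonds form, C5-C1 and O7-C8, while C5-N4 drops to a single bond and C1-C8 drops from a triple to a double bond. The product holds a five-membered ring made of C5, N4, O7, C8 and C1. The group that varies stands on C5 itself, an atom that gains a bond.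

Before any numbers, consider what a forecaster made of these structures. The forecaster reasoned that the vinyl group would conjugate with the C5-N4 double bond. It reasoned that this would tighten the frontier gap with the alkyne and also stabilise the nitrone itself. The forecaster expected that stabilisation to be largely forfeited in the transition state as C5 rehybridized. The loss of conjugation should outweigh the frontier gain with this alkyne. The forecaster concluded that the methyl member would have the lower barrier, by a gap set mainly by that loss of conjugation.

Energies are given in electronic energy at ωB97M-V/def2-TZVP//B3LYP-D3(BJ)/def2-SVP in the gas phase and a barrier is counted from the separated molecules, unless something else is named. The blind forecast that the methyl member would have the lower barrier does not hold: the barrier in electronic energy above the separated molecules at ωB97M-V/def2-TZVP//B3LYP-D3(BJ)/def2-SVP in the gas phase for the methyl member, 13.2 kcal/mol, is higher than that for the vinyl member, 11.8 kcal/mol. On the size of the gap, the blind forecast of 1.5 kcal/mol for the gap by which the methyl member would lie below the other, both barriers taken in electronic energy above the separated molecules at ωB97M-V/def2-TZVP//B3LYP-D3(BJ)/def2-SVP in the gas phase, came out 2.9 kcal/mol too large. Going over from methyl to vinyl, the barrier in electronic energy above the separated molecules at ωB97M-V/def2-TZVP//B3LYP-D3(BJ)/def2-SVP in the gas phase of the vinyl member lies 1.4 kcal/mol below that of the methyl member.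

Now let us look inside each transition state. Bond orders are Wiberg bond orders in the IAO basis and charges are IAO charges, at B3LYP-D3(BJ)/def2-SVP. The varied group stands on C5. The bonds to ask about next are C5-C1, at the atom that holds the group, and then O7-C8. C5-C1 and O7-C8 are about equally far along at the transition state of the methyl member. Turning to vinyl, O7-C8 and C5-C1 are about equally far along at the transition state of the vinyl member. The transition state is early in both members. The two members are about the same in the mean share of their change in bond order that the two forming bonds have made, the charge on C5, the charge on C1, the charge on C8 and the synchronicity, all at the transition state.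

Next, look at O7, the atom that closes its bond to C8. The calculation has -0.43 e on O7 at the transition state of the methyl member, beside -0.41 e on O7 at the transition state of the vinyl member.

As for the whole step, the reaction energy in electronic energy between the separate, relaxed molecules of the two sides at ωB97M-V/def2-TZVP//B3LYP-D3(BJ)/def2-SVP in the gas phase for the methyl member, -50.2 kcal/mol, is lower than that for the vinyl member, -47.6 kcal/mol. Finally, the two barriers at the level of the geometries: the barrier in electronic energy above the separated molecules at B3LYP-D3(BJ)/def2-SVP in the gas phase for the methyl member, 7.6 kcal/mol, and that for the vinyl member, 7.4 kcal/mol, are about the same.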